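Which bonds have to be made and broken in `CCOC(=O)C[C:4](CC(=O)OCC)=[O+:7][O-:6]>>CCOC(=O)C[C:4]1(CC(=O)OCC)[O:7][O:6]1`? Read the labels and you have your answer: C4-O6 forms, and C4-O7 drops to a single bond. On the left, C4 is doubly bonded to O7, which carries a positive formal charge, and O7 is bonded to O6, which carries a negative one. On the right, both charges are gone, and C4, O7 and O6 make up a three-membered ring. C4 also carries two identical arms, each a methylene group leading to an ester group, and neither arm changes any bond.

The step drawn here, read from left to right, is a closure of a carbonyl oxide to a dioxirane.

You have one set of geometries here: the saddle point and the minima on both sides were optimised at B3LYP-D3(BJ)/def2-SVP. Every other level you meet is a single point on those geometries. What is open? How high is the barrier at each level, what is the reaction energy at each level, and how far does each barrier lie from the one at the geometry's own level?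

What follows is electronic energy at B3LYP-D3(BJ)/def2-SVP in the gas phase wherever nothing else is named, with each barrier counted from the reactant at its lowest located minimum.

Where do you start? With the geometry's own level, where the calculation finds a 23.7 kcal/mol barrier in electronic energy above the reactant at its lowest located minimum at B3LYP-D3(BJ)/def2-SVP in the gas phase. The first single point brings a 23.7 kcal/mol barrier in electronic energy above the reactant at its lowest located minimum at B3LYP/def2-SVP//B3LYP-D3(BJ)/def2-SVP in the gas phase. A different basis set enters with a 22.1 kcal/mol barrier in electronic energy above the reactant at its lowest located minimum at B3LYP-D3(BJ)/6-31G(d)//B3LYP-D3(BJ)/def2-SVP in the gas phase. Turn to another functional and you read a 24.7 kcal/mol barrier in electronic energy above the reactant at its lowest located minimum at PBE0-D3(BJ)/def2-SVP//B3LYP-D3(BJ)/def2-SVP in the gas phase. One more functional brings a 24.2 kcal/mol barrier in electronic energy above the reactant at its lowest located minimum at ωB97X-D/def2-SVP//B3LYP-D3(BJ)/def2-SVP in the gas phase. For the final level, where functional and basis set both differ, you have a 22.6 kcal/mol barrier in electronic energy above the reactant at its lowest located minimum at M06-2X/6-311+G(d,p)//B3LYP-D3(BJ)/def2-SVP in the gas phase.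

Now take the other end of the path, in the same order of levels. What do you get for the ring as drawn on the right? The geometry's own level has a reaction energy in electronic energy between the separate, relaxed molecules of the two sides at B3LYP-D3(BJ)/def2-SVP in the gas phase that comes to -17.9 kcal/mol. Next you find a reaction energy in electronic energy between the separate, relaxed molecules of the two sides at B3LYP/def2-SVP//B3LYP-D3(BJ)/def2-SVP in the gas phase that comes to -18.7 kcal/mol. The change of basis set brings a reaction energy in electronic energy between the separate, relaxed molecules of the two sides at B3LYP-D3(BJ)/6-31G(d)//B3LYP-D3(BJ)/def2-SVP in the gas phase that comes to -19.5 kcal/mol. The next functional gives a reaction energy in electronic energy between the separate, relaxed molecules of the two sides at PBE0-D3(BJ)/def2-SVP//B3LYP-D3(BJ)/def2-SVP in the gas phase that comes to -21.6 kcal/mol. Then comes a reaction energy in electronic energy between the separate, relaxed molecules of the two sides at ωB97X-D/def2-SVP//B3LYP-D3(BJ)/def2-SVP in the gas phase that comes to -22.9 kcal/mol. The final level has a reaction energy in electronic energy between the separate, relaxed molecules of the two sides at M06-2X/6-311+G(d,p)//B3LYP-D3(BJ)/def2-SVP in the gas phase that comes to -25.3 kcal/mol.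

How far, then, does each barrier lie from the one you started with? Go through the levels once more. Going from B3LYP-D3(BJ)/def2-SVP to B3LYP/def2-SVP//B3LYP-D3(BJ)/def2-SVP, in electronic energy in the gas phase, moves the barrier, counted from the reactant at its lowest located minimum, by 0.0 kcal/mol, which counts as about the same. For the change of basis set, going from B3LYP-D3(BJ)/def2-SVP to B3LYP-D3(BJ)/6-31G(d)//B3LYP-D3(BJ)/def2-SVP, in electronic energy in the gas phase, lowers the barrier, counted from the reactant at its lowest located minimum, by 1.6 kcal/mol. Then, going from B3LYP-D3(BJ)/def2-SVP to ωB97X-D/def2-SVP//B3LYP-D3(BJ)/def2-SVP, in electronic energy in the gas phase, moves the barrier, counted from the reactant at its lowest located minimum, by 0.5 kcal/mol, which counts as about the same. And for the final level, going from B3LYP-D3(BJ)/def2-SVP to M06-2X/6-311+G(d,p)//B3LYP-D3(BJ)/def2-SVP, in electronic energy in the gas phase, lowers the barrier, counted from the reactant at its lowest located minimum, by 1.1 kcal/mol.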